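Look at the drawing before anything else. The reactant `C[C@@H:1]1[CH:4]=[C:5](c2ccc(F)cc2)[CH2:9][N:3]=[N:8]1` is a six-membered ring with two neighbouring nitrogens joined by a double bond. C1 sits next to N8 and carries a methyl group and one hydrogen. C9 sits next to N3 and is a plain methylene carbon with two hydrogens. C5 carries the fluorophenyl group and is double-bonded to C4, which has one hydrogen. So the methyl group stands right on a carbon that must let go of nitrogen, and the aryl group stands on the neighbour of the other such carbon.

What must happen can be read off as well. C1-N8 breaks and C9-N3 breaks, and N3-N8 rises to a triple bond as dinitrogen leaves. Among the carbons, C1-C4 rises to a double bond, C5-C9 rises to a double bond and C4-C5 drops to a single bond. That leaves a diene with the aryl group on C5. Both paths change these same bonds, and they part only at the geometry of the new C1-C4 double bond. One path ends at the E-alkene `C=C(/C=C/C)c1ccc(F)cc1`, the other at the Z-alkene `C=C(/C=C\C)c1ccc(F)cc1`, and each gives dinitrogen.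

The forecaster reasoned that the carbons would leave the ring as a diene curled with its two ends on one side. It expected that the methyl group on C1 would be carried inside that curl on the Z-alkene path and would come close to the hydrogens on C9. The E-alkene path should keep the methyl group outside with ordinary contacts only. The forecaster judged that the aryl group would not tell the two paths apart and that the departing nitrogen would not either. The forecaster expected that the E-alkene path would have the lower barrier, by the amount typical of an inside methyl group against an outside one.

Now the energies. The level is ωB97M-V/def2-TZVP//B3LYP-D3(BJ)/def2-SVP in the gas phase and the energies are given in electronic energy, unless something else is named; a barrier is counted from the reactant at its lowest located minimum. The blind forecast that the E-alkene path would have the lower barrier holds: the barrier in electronic energy above the reactant at its lowest located minimum at ωB97M-V/def2-TZVP//B3LYP-D3(BJ)/def2-SVP in the gas phase on the E-alkene path, 12.5 kcal/mol, is lower than that on the Z-alkene path, 18.2 kcal/mol. On the size of the gap, the blind forecast of 3.0 kcal/mol for the gap by which the E-alkene path would lie below the other, both barriers taken in electronic energy above the reactant at its lowest located minimum at ωB97M-V/def2-TZVP//B3LYP-D3(BJ)/def2-SVP in the gas phase, came out 2.7 kcal/mol too small. The E-alkene path is favoured over the Z-alkene path, of the paths computed: the barrier in electronic energy above the reactant at its lowest located minimum at ωB97M-V/def2-TZVP//B3LYP-D3(BJ)/def2-SVP in the gas phase of the Z-alkene path lies 5.7 kcal/mol above that of the E-alkene path.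

The end points of the two paths come next: the reaction energy in electronic energy between the separate, relaxed molecules of the two sides at ωB97M-V/def2-TZVP//B3LYP-D3(BJ)/def2-SVP in the gas phase on the Z-alkene path, -33.1 kcal/mol, is higher than that on the E-alkene path, -35.4 kcal/mol.

What does each saddle point look like? The optimised structure on the E-alkene path has lengths of 1.89 Å for C1-N8 and 1.77 Å for C9-N3 at the E-alkene transition state. The one on the Z-alkene path has lengths of 1.84 Å for C1-N8 and 1.88 Å for C9-N3 at the Z-alkene transition state. Bond orders add a second view of the same two structures, and the bond orders are of Wiberg's kind, in the IAO basis, at B3LYP-D3(BJ)/def2-SVP. On the E-alkene path, C1-N8 has covered 42% of the way to its product bond order at the E-alkene transition state, and C9-N3 has covered 34% of the way to its product bond order. On the Z-alkene path, C1-N8 has covered 41% of the way to its product bond order at the Z-alkene transition state, and C9-N3 has covered 43% of the way to its product bond order. C9-N3 and C1-N8 are about equally far along at the Z-alkene transition state. In terms of place along the path, the E-alkene transition state is early, and the Z-alkene transition state is central.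

Now the two paths bond by bond. For C1-N8, the share of its change in bond order that C1-N8 has made at the E-alkene transition state, 42%, and that at the Z-alkene transition state, 41%, are about the same. For C9-N3, the share of its change in bond order that C9-N3 has made at the Z-alkene transition state, 43%, is larger than that at the E-alkene transition state, 34%.

A second set of barriers comes from the method behind the geometries: the barrier in electronic energy above the reactant at its lowest located minimum at B3LYP-D3(BJ)/def2-SVP in the gas phase on the E-alkene path, 9.1 kcal/mol, is lower than that on the Z-alkene path, 14.4 kcal/mol.

Does the C9-N3 distance at the transition state go along with the barrier here?

In this pair the lower barrier in electronic energy above the reactant at its lowest located minimum at ωB97M-V/def2-TZVP//B3LYP-D3(BJ)/def2-SVP in the gas phase goes with the shorter C9-N3 distance at the transition state.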